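Let us put the step on the board and take it slowly, reading from left to right: `CC(=O)[N:9]=[S@:1](c1ccccc1)[CH2:3][C:6](C(F)F)=[CH2:4]>>CC(=O)[N:9]([CH2:4][C:6](C(F)F)=[CH2:3])[S:1]c1ccccc1`.

The forecaster pictured one cyclic transition state with no intermediate on the way. As drawn, from left to right, this step is a [2,3] rearrangement of an allyl sulfilimine to an N-allyl sulfenamide.

Now we read the drawing together. On the left, S1 carries the phenyl ring, a double bond to N9 and the methylene carbon C3. N9 carries the acetyl group. C3 is joined to C6, and C6 bears the difluoromethyl group and a double bond to the terminal methylene carbon C4. On the right, N9 is bonded to S1, to the acetyl group and to C4, and S1 keeps its phenyl ring. With a finger on the board we trace the chain from S1 along C3 and C6 to C4, and then the short way from S1 across to N9. So C4-N9 forms and C3-S1 breaks. C4-C6 drops to a single bond and C6-C3 rises to a double bond. The sulfur-nitrogen bond stays, drawn double on the left and single on the right.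

The forecaster thought the groups present would modulate this picture and leave it standing. The forecaster argued that the acetyl group would draw the nitrogen lone pair into the carbonyl and make N9 a weaker nucleophile. The phenyl ring on sulfur should stabilise the sulfenyl fragment during cleavage. The difluoromethyl group on C6 should pull electron density from the allyl system, and the forecaster mistakenly took this to leave C4 less willing to accept a nucleophile, though such a pull makes it more willing. From that premise the forecaster reasoned that this group would add to the barrier. The forecaster judged the barrier to be typical of a mildly activated case.

The forecaster then turned to the position of the transition state. The acetyl group should also stabilise the sulfenamide product, and the new carbon-nitrogen bond should be strong. The forecaster reasoned that a step so clearly downhill would reach its transition state before the midpoint of the path. The forecaster concluded that the transition state would be early. The forecaster pictured the carbon-sulfur bond stretched beyond its normal length yet unsevered. The carbon-nitrogen bond should still be long at that point, with the allyl system only partly shifted.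

With all of that on the board, we turn to the calculation. For energies we need a convention. The level is PBE0-D3(BJ)/def2-TZVP//B3LYP-D3(BJ)/def2-SVP in the gas phase, the energies are given in enthalpy and a barrier is counted from the reactant at its lowest located minimum, unless something else is named.

How high is the pass? The calculation gives a 14.3 kcal/mol barrier above the reactant at its lowest located minimum, in enthalpy at PBE0-D3(BJ)/def2-TZVP//B3LYP-D3(BJ)/def2-SVP in the gas phase. The blind forecast of 22.0 kcal/mol for the barrier in enthalpy above the reactant at its lowest located minimum at PBE0-D3(BJ)/def2-TZVP//B3LYP-D3(BJ)/def2-SVP in the gas phase proved 7.7 kcal/mol too high. The whole step comes with a -21.2 kcal/mol reaction energy between the reactant and the product, each at its lowest located minimum, in enthalpy at PBE0-D3(BJ)/def2-TZVP//B3LYP-D3(BJ)/def2-SVP in the gas phase.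

We leave the energies and go to the distances. Start with the bond that breaks, which runs from C3-S1 measuring 1.89 Å at the reactant end of the path to C3-S1 measuring 2.17 Å at the transition state. The forecast of 2.35 Å for C3-S1 proved 0.18 Å too long.

Next comes the bond that forms, where the calculation has C4-N9 measuring 1.47 Å at the product end of the path and C4-N9 measuring 2.40 Å at the transition state. The forecast of 2.15 Å for C4-N9 proved 0.25 Å too short.

That leaves the look of the transition state, and for this we turn from distances to bonding. By bond order is meant the Wiberg bond order in the IAO basis, by charge the IAO charge, at B3LYP-D3(BJ)/def2-SVP. For the two bonds drawn as forming and breaking, the optimised structure has a C4-N9 bond order of 0.19 at the transition state and a C3-S1 bond order of 0.55. Along the allyl carbons we write down a C6-C3 bond order of 1.22 and a C4-C6 bond order of 1.64.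

The charges go on the board in pairs. For sulfur we note a charge of 0.86 e on S1 at the reactant end of the path and a charge of 0.70 e on S1 at the transition state. For nitrogen we note a charge of -0.71 e on N9 at the reactant end of the path and a charge of -0.62 e on N9 at the transition state.

Now we ask how far each bond has come. C4-N9 has made 18% of its change in bond order, and C3-S1 has made 32% of its change in bond order. The two forming and breaking bonds have made 25% of their change in bond order on average. The blind forecast that the transition state would be early holds: the transition state is early.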